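Notes to self on a vinyl shift from nitrogen to oxygen. Start with what is drawn. The reactant `C=[N:7][N@@H+:2]([O-:6])[CH:5]=C` has N2 at its centre, carrying a formal positive charge and four neighbours: a hydrogen, the negatively charged oxygen O6, the vinyl carbon C5, and the imine nitrogen N7. N7 is doubly bonded to a terminal methylene group. C5 is the inner carbon of a vinyl group, so it has a double bond to a methylene end of its own. O6 has N2 as its only neighbour.

The product `C=[N:7][NH:2][O:6][CH:5]=C` has no formal charges. N2 keeps its hydrogen, keeps O6 and keeps N7. The vinyl group now sits on O6, so the chain runs vinyl, oxygen, nitrogen, nitrogen, methylene.

Bookkeeping of the bonds: C5-O6 forms. N2-C5 breaks. C5 therefore moves from one atom to the neighbour of that atom. N2, C5 and O6 are the three atoms that make up the ring at the transition state. N7 is attached to that ring from outside, through N2.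

Questions I want answered on the walk along the path. How high is the barrier? Where does the transition state lie in the stretch where the bonds change? Does the path run in one go, or is there a stop on the way? How long are C5-O6 and N2-C5, and what are their bond orders, at a point on the way up and at the product end?

Conventions, said once: the level is B3LYP-D3(BJ)/def2-SVP in the gas phase and the energies are given in electronic energy, unless something else is named; a barrier is counted from the minimum at the reactant end of the path. Also, the bond orders are of Wiberg's kind, in the IAO basis and the charges are IAO charges.

On the shape of the path, the path runs in one stage.

Now a point on the reactant side of the top. The thing to look at is C5, which sits between its old partner N2 and its new partner O6, so both distances matter there. In the calculation, 25% into the stretch of the path in which the bonds change, the electronic energy at B3LYP-D3(BJ)/def2-SVP in the gas phase stands at 36.3 kcal/mol above the minimum at the reactant end of the path; C5-O6 is 1.76 Å long (bond order 0.36), N2-C5 is 1.54 Å long (0.77).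

Next, the top itself. For its place, the transition state lies at 32% of the stretch of the path in which the bonds change. As for how to class that, judged by how far the bond changes have come, the transition state is early. The climb comes out as a barrier of 37.8 kcal/mol in electronic energy above the minimum at the reactant end of the path at B3LYP-D3(BJ)/def2-SVP in the gas phase. A single-point energy on the same geometries yields a barrier of 36.3 kcal/mol in electronic energy above the minimum at the reactant end of the path at ωB97M-V/def2-TZVP//B3LYP-D3(BJ)/def2-SVP in the gas phase.

For the two bonds taken one at a time, the computed bond orders say where each reaches its midpoint. C5-O6 is half changed at 36% of the stretch of the path in which the bonds change. N2-C5 is half changed at 43% of that stretch.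

What remains is the product end. Look at the same two distances again, and at where the energy stands against the starting minimum. Computed values: 99% into the stretch of the path in which the bonds change, the electronic energy at B3LYP-D3(BJ)/def2-SVP in the gas phase stands at 7.2 kcal/mol below the minimum at the reactant end of the path; C5-O6 is 1.40 Å long (bond order 0.97), N2-C5 is 2.11 Å long (0.04).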